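`[CH:5]#[N+:1][O-:6].CC/[CH:8]=[CH:3]/[N+](=O)[O-]`

Student: If I quote a barrier for this cycloaddition, how far does the number depend on the level named beside it?

Tutor: Begin with the ring of atoms in which the bonds change. At the saddle point the reacting atoms form a ring of five: C5, N1 and O6 from `[CH:5]#[N+:1][O-:6]`, and C8 and C3 from `CC/[CH:8]=[CH:3]/[N+](=O)[O-]`. C5 is the carbon end of the three-atom partner and O6 is its oxygen end, which carries the formal negative charge, while N1 between them carries the positive one. In the alkene, C8 bears the ethyl group and C3 bears the nitro group. Two bonds form. C5-C8 is a new bond between the two carbon ends, and O6-C3 closes beside the nitro group. As drawn, C5-N1 drops to a double bond and C8-C3 drops to a single bond. The product is `CC[C@H:8]1[CH:5]=[N:1][O:6][C@@H:3]1[N+](=O)[O-]`.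

What remains open is the height of the barrier, the energy set free, and what each level makes of them. A word on conventions comes before any energy: energies are given in electronic energy at B3LYP-D3(BJ)/def2-SVP in the gas phase, unless something else is named, and a barrier is counted from the separated molecules. All geometries, the saddle point and the minima on both sides, were optimised there, and every other level is a single point on them.

At the geometry's own level the calculation finds a 10.2 kcal/mol barrier in electronic energy above the separated molecules at B3LYP-D3(BJ)/def2-SVP in the gas phase. The step ends with a reaction energy of -41.3 kcal/mol in electronic energy between the separate, relaxed molecules of the two sides at B3LYP-D3(BJ)/def2-SVP in the gas phase.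

What does the dispersion term contribute? Left out, it leaves a 15.9 kcal/mol barrier in electronic energy above the separated molecules at B3LYP/def2-SVP//B3LYP-D3(BJ)/def2-SVP in the gas phase. Stated as a shift, at B3LYP-D3(BJ)/def2-SVP, in electronic energy, the D3(BJ) dispersion term lowers the barrier, counted from the separated molecules, by 5.7 kcal/mol.

Now keep the term and exchange the basis set. The result is an 8.2 kcal/mol barrier in electronic energy above the separated molecules at B3LYP-D3(BJ)/6-31G(d)//B3LYP-D3(BJ)/def2-SVP in the gas phase. Here in electronic energy in the gas phase, the change from B3LYP-D3(BJ)/def2-SVP to B3LYP-D3(BJ)/6-31G(d)//B3LYP-D3(BJ)/def2-SVP lowers the barrier, counted from the separated molecules, by 2.0 kcal/mol.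

Next come the three remaining levels, one name after another. With the range-separated level that has diffuse functions, in electronic energy in the gas phase, the change from B3LYP-D3(BJ)/def2-SVP to ωB97X-D/6-311+G(d,p)//B3LYP-D3(BJ)/def2-SVP raises the barrier, counted from the separated molecules, by 4.8 kcal/mol. For its triple-zeta relative, in electronic energy in the gas phase, the change from B3LYP-D3(BJ)/def2-SVP to ωB97M-V/def2-TZVP//B3LYP-D3(BJ)/def2-SVP raises the barrier, counted from the separated molecules, by 4.6 kcal/mol. The remaining single point yields a 17.2 kcal/mol barrier in electronic energy above the separated molecules at M06-2X/def2-TZVP//B3LYP-D3(BJ)/def2-SVP in the gas phase. Against the geometry's own level, in electronic energy in the gas phase, the change from B3LYP-D3(BJ)/def2-SVP to M06-2X/def2-TZVP//B3LYP-D3(BJ)/def2-SVP raises the barrier, counted from the separated molecules, by 7.0 kcal/mol. Outside that comparison, ωB97M-V/def2-TZVP, which benchmarks usually find more accurate, gives this step a barrier of 14.8 kcal/mol and a reaction energy of -48.5 kcal/mol on the same geometries.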